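A: Start with `C[C:5](=[N+:1]=[N-:9])[C:4](C)=[CH2:2]`. C5 carries a methyl group and the diazo unit, with N1 bonded to C5 and N9 at the terminus. C4, next to C5, carries the other methyl group and is doubly bonded to the methylene carbon C2.

B: And the formal charges?

A: Plus on N1, minus on N9. The product `C[C:5]1=[C:4](C)[CH2:2][N:9]=[N:1]1` has neither.

B: The chain runs N9, N1, C5, C4, C2. Joining its two ends gives a ring of five atoms. Which bond does that?

A: C2-N9 forms. It is the only bond that is new as drawn, and no bond breaks.

B: The double bonds are drawn in other places in the product, though.

A: Yes. C2-C4 drops to a single bond. C5-C4 rises to a double bond. C5-N1 drops to a single bond. Between the two nitrogens a double bond is drawn on both sides, so I leave that one alone.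

B: Then the open questions. Where on the path does the transition state lie? Do these changes come in one stage or in several? How high is the climb? Where does the energy stand once the ring is closed?

A: We need conventions for that. On bonding, bond orders are Wiberg bond orders in the IAO basis. On energies, unless something else is named, an energy here is an electronic energy at B3LYP-D3(BJ)/def2-SVP in the gas phase, and a barrier is counted from the minimum at the reactant end of the path.

B: Follow the ring-closing contact between the methylene carbon and the terminal nitrogen. What does a point on the reactant side of the stretch show?

A: The calculation finds that at 26% of the stretch of the path in which the bonds change the electronic energy at B3LYP-D3(BJ)/def2-SVP in the gas phase is 21.5 kcal/mol above the minimum at the reactant end of the path, with C2-N9 at 2.35 Å (bond order 0.28).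

B: Now the top. Where is it?

A: According to the calculation, the transition state lies at 40% of the stretch of the path in which the bonds change. By the same measure, judged by how far the bond changes have come, the transition state is early.

B: And how high?

A: The calculation gives a barrier of 23.5 kcal/mol in electronic energy above the minimum at the reactant end of the path at B3LYP-D3(BJ)/def2-SVP in the gas phase. On the same geometries it gives a barrier of 24.0 kcal/mol in electronic energy above the minimum at the reactant end of the path at ωB97M-V/def2-TZVP//B3LYP-D3(BJ)/def2-SVP in the gas phase.

B: One new bond and several shifted ones. How are they spread over the path?

A: The calculation finds that along the path the bonds change in one stage.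

B: Where does the new bond reach its midpoint?

A: In the calculation, C2-N9 is half changed at 48% of the stretch of the path in which the bonds change.

B: Last, look at the same contact at the product end of the stretch, and at the energy there.

A: The calculation finds that at 99% of the stretch of the path in which the bonds change the electronic energy at B3LYP-D3(BJ)/def2-SVP in the gas phase is -5.7 kcal/mol above the minimum at the reactant end of the path, with C2-N9 at 1.58 Å (bond order 0.96).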